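`[CH2:3]=[N+:8]=[N-:4].CC/[CH:9]=[CH:7]/[N+](=O)[O-]>>CC[C@H:9]1[CH2:3][N:8]=[N:4][C@@H:7]1[N+](=O)[O-]`

`[CH2:3]=[N+:8]=[N-:4].CC(C)(C)/[CH:9]=[CH:7]/[N+](=O)[O-]>>CC(C)(C)[C@@H:9]1[CH2:3][N:8]=[N:4][C@H:7]1[N+](=O)[O-]`

Each of the two reactions drawn here, read from left to right, is a 1,3-dipolar cycloaddition of a diazo compound to an alkene.

One group separates the two drawings: C9 of the alkene bears an ethyl group in the ethyl member and a tert-butyl group in the tert-butyl member. The rest of the starting material is the same in both. The diazo partner is diazomethane, with its carbon C3 bonded to the middle nitrogen N8, and N8 bonded to the end nitrogen N4. The other partner is a nitroalkene: C9 is double-bonded to C7, and C7 carries the nitro group, drawn trans to the group on C9. Two bonds form, C3-C9 and N4-C7. In the same step, C3-N8 drops to a single bond and C9-C7 drops to a single bond. The changed group sits directly on C9, an atom that gains a bond; the nitro group sits on C7, the other alkene carbon that gains one. Each product is a five-membered ring of three carbons and two nitrogens, running C3, N8, N4, C7, C9, with a double bond between N8 and N4. The nitro group is on C7 and the varied group on C9, and both of these ring carbons are drawn as stereocentres.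

The numbers compared are barriers at B3LYP-D3(BJ)/def2-SVP in the gas phase; two barriers that lie 1.0 kcal/mol or less apart count as too close to call; both kinds of energy are computed on one set of geometries, optimised at B3LYP-D3(BJ)/def2-SVP, with the harmonic frequencies from there; for either member a barrier is the height above the separated molecules; the free energies are for 298.15 K, each molecule taken as an ideal gas at 1 atm; two freely moving molecules have become one body at the saddle point, which trades translation and rotation for vibration, and the free energy counts this trade where the electronic energy does not.

The barriers in electronic energy are 7.1 kcal/mol for the ethyl member and 7.6 kcal/mol for the tert-butyl member: the two lie 0.5 kcal/mol apart, too close to call.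

The ethyl member comes to a barrier of 20.6 kcal/mol in free energy, the tert-butyl member to one of 21.7 kcal/mol: the ethyl member has the lower barrier, by 1.1 kcal/mol.

The barriers move by +13.5 kcal/mol for the ethyl member and by +14.1 kcal/mol for the tert-butyl member between electronic energy and free energy; the gap between the two, counted as the tert-butyl member's barrier less the ethyl member's, changes from +0.5 kcal/mol to +1.1 kcal/mol, by 0.6 kcal/mol.

Taking the counted pairs of the class together, 122 pairs of 139 reactions, the median size of a barrier's move is 13.7 kcal/mol, that of a gap's move 0.5 kcal/mol; 1.0 kcal/mol or less is the move of eight gaps in ten; the order that is called in electronic energy, in 102 pairs, stands in free energy in 99, is turned round in none and is too close to call in 3; this pair is among those counted.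

As for a further pair of this class, take the gap in electronic energy as the estimate of the gap in free energy, usually to within 1.0 kcal/mol; a single barrier is another matter: its median move, 13.7 kcal/mol, is at least twice the gap's, 0.5 kcal/mol; none of these numbers says how accurate the harmonic treatment is.

Here the gap moves by 0.6 kcal/mol, which is within the allowance of 1.0 kcal/mol; in electronic energy the two are too close to call; in free energy the ethyl member has the lower barrier.

How often such an estimate holds was counted on some computed cases of the class; for further cases it may hold less often.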